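`COC(=O)[CH:3](C(=O)OC)[CH2:9][S@@:4](C)=[O:8]`

The first thought on seeing the structures goes to the sulfinyl oxygen O8 and to H3 on C3, in the step `COC(=O)[CH:3](C(=O)OC)[CH2:9][S@@:4](C)=[O:8]>>COC(=O)[C:3](C(=O)OC)=[CH2:9].C[S:4][OH:8]`. The step drawn here, read from left to right, is a sulfoxide syn elimination. In the reactant, C3 bears two ester groups and H3, and it is joined to the methylene carbon C9. C9 is bonded to S4, which carries a methyl group and O8. The right-hand side shows an alkene with both ester groups on C3 and a methylene end at C9, beside a small sulfur molecule in which S4 joins a methyl group and an O8 now bearing the former H3. Across the arrow H3-O8 forms, H3-C3 breaks and C9-S4 breaks, while C3-C9 rises to a double bond and S4-O8 drops to a single bond. One molecule enters the step, and two leave it.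

The forecaster pictured O8 reaching back to pluck H3 from C3. The forecaster reasoned that the two ester groups on C3 would make H3 an acidic hydrogen of the malonate type. Its transfer to the basic sulfinyl oxygen should be easy. Negative character developing at C3 should spread over both carbonyls. The new alkene should also benefit from conjugation with both esters. The forecaster judged the plain methyl sulfoxide side to be the less favorable part of the reorganization. The forecaster concluded that the esters would lower the barrier on balance. The forecaster reasoned that the acidity of H3 would let the hydrogen transfer run ahead of carbon-sulfur cleavage. H3 should sit roughly midway between C3 and O8 and slightly nearer the oxygen. The forecaster assumed that the carbon-sulfur bond would be stretched without being fully broken. The forecaster concluded that the transition state would be neither early nor late but central.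

The energies come first. Here the level is ωB97M-V/def2-TZVP//B3LYP-D3(BJ)/def2-SVP in the gas phase, energies are told in electronic energy and a barrier is measured from the reactant at its lowest located minimum, save where something else is named. The balance of the step is a reaction energy of 18.8 kcal/mol at ωB97M-V/def2-TZVP//B3LYP-D3(BJ)/def2-SVP in the gas phase, in electronic energy, between the separate, relaxed molecules of the two sides. The climb to the saddle point comes out as a 17.8 kcal/mol barrier at ωB97M-V/def2-TZVP//B3LYP-D3(BJ)/def2-SVP in the gas phase, in electronic energy, above the reactant at its lowest located minimum. The blind forecast of 24.0 kcal/mol for the barrier in electronic energy above the reactant at its lowest located minimum at ωB97M-V/def2-TZVP//B3LYP-D3(BJ)/def2-SVP in the gas phase lies 6.2 kcal/mol over the calculated value.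

The geometry of the hydrogen in transit comes next. The bond to carbon starts with an H3-C3 distance of 1.11 Å at the reactant end of the path. The optimised saddle point has an H3-C3 distance of 1.44 Å at the transition state; the forecast of 1.35 Å for H3-C3 is 0.09 Å shorter than the calculated value and counts as a hit. On the oxygen side, the path ends with an H3-O8 distance of 0.98 Å at the product end of the path. The saddle point itself holds an H3-O8 distance of 1.21 Å at the transition state; the forecast of 1.22 Å for H3-O8 is 0.01 Å longer than the calculated value and counts as a hit. The bond to sulfur shows a C9-S4 distance of 1.88 Å at the reactant end of the path and then a C9-S4 distance of 1.99 Å at the transition state. The atoms of the breaking bonds are arranged with an angle H3-C3-C9-S4 of -4° at the transition state.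

Electron counts along the transfer add a further view of the same saddle point: charges are IAO charges and bond orders are Wiberg bond orders in the IAO basis, at B3LYP-D3(BJ)/def2-SVP. O8 enters as O8 with a charge of -0.86 e at the reactant end of the path and then appears as O8 with a charge of -0.69 e at the transition state. S4 enters as S4 with a charge of 1.02 e at the reactant end of the path and then appears as S4 with a charge of 0.88 e at the transition state. The migrating atom enters as H3 with a charge of 0.19 e at the reactant end of the path and then appears as H3 with a charge of 0.27 e at the transition state.

The remaining question is how far the bonds have come. The saddle point has a bond order of 0.48 for H3-O8 and a bond order of 0.38 for H3-C3. The two carbon-centred bonds show a bond order of 0.75 for C9-S4 and a bond order of 1.12 for C3-C9. The bond order of C9-S4 at the transition state, 0.75, is larger than that of H3-C3, 0.38. Along the path the bonds change in one stage. H3-O8 has covered 54% of the way to its product bond order at the transition state, and H3-C3 has covered 57% of the way to its product bond order. C9-S4 has covered 11% of the way to its product bond order. The three forming and breaking bonds have made 41% of their change in bond order on average. The blind forecast that the transition state would be central holds: this is a central transition state.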